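`Cc1ccc([N:8]=[N+:6]=[N-:1])cc1.C[C:3]1=[CH:9]C1`

Which bonds have to be made and broken between N8, N1, C3 and C9 in `Cc1ccc([N:8]=[N+:6]=[N-:1])cc1.C[C:3]1=[CH:9]C1>>Cc1ccc([N:8]2[N:6]=[N:1][C@@:3]3(C)C[C@@H:9]23)cc1`?

As drawn, from left to right, this step is a 1,3-dipolar cycloaddition of an azide to an alkene.

N8-C9 and N1-C3 are the new bonds. No atom leaves either molecule, and no pair of atoms is parted outright. N8-N6 drops to a single bond, and C9-C3 drops to a single bond.

What are the two molecules on the left? The first is an aryl azide: a benzene ring with a methyl group para to a chain of three nitrogens, N8, N6 and N1, and N8 is the one bound to the ring. N6 bears a formal plus charge and N1 a formal minus charge. The second is a methylcyclopropene: a three-membered carbon ring of C3, C9 and a methylene carbon, with the double bond between C3 and C9.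

What sits at the two alkene carbons? C3 carries a methyl group and C9 one hydrogen.

What stands on the right? One neutral molecule, with a five-membered ring of N8, N6, N1, C3 and C9 fused to the three-membered ring along C3-C9. N8 keeps the methylphenyl ring. C3 has N1, C9, the methyl carbon and the methylene carbon as neighbours, and C9 has N8, C3, the methylene carbon and its hydrogen. Both are drawn as stereocentres.

All energies are electronic energies in the gas phase; each reaction energy is taken between the separate, relaxed molecules of the two sides; one set of geometries, optimised at B3LYP-D3(BJ)/def2-SVP, serves both levels. From B3LYP-D3(BJ)/def2-SVP to ωB97M-V/def2-TZVP this step's reaction energy goes from -52.3 kcal/mol to -55.4 kcal/mol; that is a shift of -3.1 kcal/mol. In this class, with 636 steps counted, the shift has its median at -2.8 kcal/mol; -3.9 kcal/mol to -1.6 kcal/mol holds eight of ten; among those counted, this step lies inside that span. For a further step of this class, its reaction energy at B3LYP-D3(BJ)/def2-SVP less 2.8 kcal/mol stands for the one at ωB97M-V/def2-TZVP; the margin is 1.2 kcal/mol (how far the span above reaches from its median); such a margin covers the move from one level to the other and says nothing of the error left at the second. Worked on this step, -52.3 kcal/mol less 2.8 kcal/mol makes -55.1 kcal/mol; at ωB97M-V/def2-TZVP the calculation gives -55.4 kcal/mol, 0.3 kcal/mol away, inside the margin.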